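Question: for the ring opening `O[C@@H]1C[C@H:9]([OH:6])[CH2:3]1>>O[C@H](C[CH:9]=[O:6])[CH3:3]`, what did a forecast from the structures alone say about the barrier and the transition state, and what does the calculation give?

The forecaster could see the two drawn structures, the list of bonds that change, and the method and medium asked for; it could see no energy, no length and no bond order. The reactant `O[C@H]1[CH2:3][C@@H:9]([OH:6])C1` is a four-membered carbon ring that carries two hydroxyl groups on opposite ring carbons. The product `[CH3:3][C@H](O)C[CH:9]=[O:6]` is an open chain with an aldehyde group at one end and a methyl group at the other. In between, H6 leaves O6 and goes to C3. The ring bond C3-C9 breaks. The carbon-oxygen bond at C9 is drawn single in the reactant and double in the product. The reacting atoms H6, O6, C9 and C3 form a ring of four atoms at the transition state.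

The forecaster reasoned that a hydrogen passing between two atoms that are bonded to the same carbon would have poor overlap and would therefore be costly. It expected the opening of the small ring to take part of that cost away, and it expected the growing carbonyl group at C9 to help as well. The second hydroxyl group was thought to be too remote to take part. The forecaster concluded that these reliefs would still leave the step hard to reach. For the geometry, it expected the ring bond to be stretched considerably and the new bond from carbon to hydrogen to be still long. The forecaster judged that bond breaking and bond making would both stand near the middle of their course. It reasoned that one influence would pull the saddle point toward the reactant and that another would push it toward the product.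

Now the optimised structures, beginning with geometry. The ring bond starts from a C3-C9 distance of 1.55 Å at the reactant end of the path and the saddle point has a C3-C9 distance of 1.94 Å at the transition state. On this bond, the forecast of 2.10 Å for C3-C9 came out 0.16 Å too long. The hydrogen in flight shows a C3-H6 distance of 1.49 Å and an O6-H6 distance of 1.31 Å. The forecast of 1.40 Å for C3-H6 came out 0.09 Å too short, which counts as a hit. The motion across the saddle point has a single imaginary frequency of 2148i cm-1; within it, C3-H6 makes up 56% of the stretching of the three forming and breaking bonds in the imaginary mode, and O6-H6 makes up 44% of the stretching of the three forming and breaking bonds in the imaginary mode.

How far has each bond come? A word on definitions: bond orders are Wiberg bond orders in the IAO basis and charges are IAO charges, at B3LYP-D3(BJ)/def2-SVP. For the hydroxyl bond, O6-H6 has made 70% of its change in bond order at the transition state. For the ring bond, C3-C9 has made 53% of its change in bond order. For the new bond to carbon, C3-H6 has made 24% of its change in bond order. That is less far along than the forecaster's guess that bond making would stand near the middle of its course. Over all of them, on average the three forming and breaking bonds stand at 49% of their change in bond order. As to where the saddle point lies, the blind forecast that the transition state would be central holds: the saddle point is central.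

Last comes the energy, and its convention is this: what follows is electronic energy at ωB97M-V/def2-TZVP on geometries from B3LYP-D3(BJ)/def2-SVP in the gas phase wherever nothing else is named, with each barrier counted from the minimum at the reactant end of the path. The calculation finds a reaction energy of -12.5 kcal/mol in electronic energy between the minima at the two ends of the path at ωB97M-V/def2-TZVP//B3LYP-D3(BJ)/def2-SVP in the gas phase. Across the methods, the barrier in electronic energy above the minimum at the reactant end of the path in the gas phase, always with the saddle point and the minima on both sides as optimised at B3LYP-D3(BJ)/def2-SVP, comes to 75.7 kcal/mol at B3LYP-D3(BJ)/def2-SVP, 77.2 kcal/mol at M06-2X/def2-TZVP and 77.1 kcal/mol at ωB97M-V/def2-TZVP. Concerning the height of the step, the blind forecast of 72.0 kcal/mol for the barrier in electronic energy above the minimum at the reactant end of the path at ωB97M-V/def2-TZVP//B3LYP-D3(BJ)/def2-SVP in the gas phase came out 5.1 kcal/mol too low.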